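Start at the reactant end of the path, before any bond has started to change. The molecule there is `COc1cccc([C@H]2C=C(C(F)(F)F)O2)c1`, and the step as drawn is `COc1cccc([C@H:2]2[CH:4]=[C:8](C(F)(F)F)[O:1]2)c1>>COc1cccc(/[CH:2]=[CH:4]/[C:8](C(F)(F)F)=[O:1])c1`. As drawn, from left to right, this step is a four-electron ring opening of a 2H-oxete.

Reactant, atom by atom. It holds a four-membered ring made of one oxygen and three carbons. Going round it: O1 is bonded to C2, C2 to C4, C4 to C8, and C8 back to O1. The double bond of the ring is C8-C4, which leaves C2 as the saturated ring carbon. C2 carries one hydrogen and an aryl group, a phenyl ring with a methoxy group meta to the point of attachment, and it is drawn with a defined configuration. C4 carries one hydrogen and has C2 and C8 as its other neighbours. C8 carries the trifluoromethyl group and is bonded to the ring oxygen O1. O1 has no substituent outside the ring.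

Now the other end of the arrow. The product `COc1cccc(/[CH:2]=[CH:4]/[C:8](=[O:1])C(F)(F)F)c1` is an open chain: the aryl group on C2, then C2 double-bonded to C4, drawn trans, then C4 singly bonded to C8. C8 is a ketone carbon, with O1 as the carbonyl oxygen and the trifluoromethyl group still attached. C2 and C4 each keep their one hydrogen.

Bookkeeping between the two drawings. O1-C2 breaks, and it is the one bond lost. No pair of atoms is bonded in the product that was unbonded in the reactant. The remaining three links among these four atoms stay in place and change their drawn order. O1-C8 rises to a double bond. C4-C2 rises to a double bond. C8-C4 drops to a single bond.

What sits at the ends of the breaking bond: the C2 end bears the aryl group and a hydrogen, and the O1 end is attached to C8, which bears the trifluoromethyl group. Both groups stay on their carbons on either side of the arrow. C2 is a stereocentre in the reactant and an alkene carbon in the product.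

How far a bond has come means the share that it has made of its change in Wiberg bond order between the path's two ends; energies are electronic, at B3LYP-D3(BJ)/def2-SVP, in the gas phase, counted from the minimum at the reactant end of the path. This step's barrier is 14.5 kcal/mol and its reaction energy -33.7 kcal/mol. The saddle point has O1-C2 at 1.98 Å (bond order 0.48). The 237 steps of its class, computed alike, have a median of 49% for how far the breaking bond has come at the saddle point, and eight of ten lie between 45% and 58%; here it is 50%: this step lies inside that span. These steps split at their median reaction energy, -27.4 kcal/mol: the more downhill half has its saddle points at a median of 48%, the other half at 51%: 3 points apart, the more downhill half the less far along, but step by step the tie is weak (a correlation of +0.34 between reaction energy and progress; under +0.50): in this class the two halves do not part clearly; this step is of the more downhill half. Three classes computed alike, in the order of their median reaction energies, each with that median and with the median of how far the bonds have come at its saddle points: a 1,3-dipolar cycloaddition of an azomethine ylide to an alkyne, 131 steps: -67.7 kcal/mol, 20%; this step's class, 237 steps: -27.4 kcal/mol, 49%; an azide-tetrazole ring closure, 421 steps: +1.0 kcal/mol, 36%. On a next step of this step's class allow for 9 points to either side of the class's median: eight of ten or more of its steps lie within that. At the more reliable ωB97M-V/def2-TZVP the median reaction energy for the azide-tetrazole ring closure would be about -5 kcal/mol in place of +1.0 kcal/mol, so over half of the steps counted for it are downhill, not uphill.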